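What happens in `CC[S:6][O:7][CH2:3][C:5]#[C:1]c1ccccc1>>CC[S@@:6](=[O:7])[C:1](c1ccccc1)=[C:5]=[CH2:3]`, and how high is its barrier?

Start with the two bonds at stake: C1-S6 has to be made, and C3-O7 has to be broken. As drawn, from left to right, this step is a [2,3]-sigmatropic rearrangement of a propargylic sulfenate to an allenyl sulfoxide.

Now walk along the reactant, beginning at the sulfur. S6 has two neighbours, the ethyl group and O7, and both are joined to it by single bonds. O7 has two neighbours as well, S6 and C3. C3 is a methylene carbon carrying two hydrogens, and a single bond joins it to C5. C5 is joined to C1 by a triple bond and carries no hydrogen. C1 carries no hydrogen either, and its one further neighbour is the phenyl group. The reacting atoms therefore lie in an open chain, S6, O7, C3, C5, C1, with S6 and C1 at its two ends.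

At the saddle point these reacting atoms form a ring of five atoms. The new bond C1-S6 links the two ends of the chain, and C3-O7 breaks. Three further bonds change in the same step. O7-S6 rises to a double bond. C5-C3 rises to a double bond. C1-C5, a triple bond in the reactant, drops to a double bond.

The product therefore has two double bonds meeting at C5, with a methylene end at C3. C1 now bears the phenyl group and S6. S6 bears the ethyl group, the doubly bonded O7 and C1, and it is drawn with a defined configuration.

Counted from the reactant at its lowest located minimum: electronic energies, gas phase, geometries from B3LYP-D3(BJ)/def2-SVP throughout. This step's barrier reads 26.2 kcal/mol at B3LYP/def2-SVP and 21.7 kcal/mol at B3LYP-D3(BJ)/def2-SVP, a move by -4.5 kcal/mol. For that change the class's median is -2.3 kcal/mol over 42 steps computed alike; eight of ten lie between -4.0 kcal/mol and -0.5 kcal/mol; this step lies under the lower end of that span. In eight of ten or more of these steps the class's median, added to the barrier at B3LYP/def2-SVP, gave the barrier at B3LYP-D3(BJ)/def2-SVP to within 1.8 kcal/mol: on a next step of the class computed alike allow for that much. For this step the sum did not come within the allowance: 23.9 kcal/mol, 2.2 kcal/mol from its barrier at B3LYP-D3(BJ)/def2-SVP; without the median added the miss is 4.5 kcal/mol; this step is itself among the 42 steps counted.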